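At the reactant end of the path stands `C=C/C=C\C(=C=O)C(C)C`, and the step under discussion is `CC(C)[C:9](/[CH:6]=[CH:4]\[CH:5]=[CH2:8])=[C:2]=O>>CC(C)[C:9]1=[CH:6][CH:4]=[CH:5][CH2:8][C:2]1=O`.

The step drawn here, read from left to right, is a six-electron ring closure of a dienylketene to a cyclohexa-2,4-dienone.

In the labelled reactant, C2 is the central carbon of the ketene unit: it carries the oxygen and shares a double bond with C9. C9 bears the isopropyl group and is joined to C6 by a single bond. The chain continues from there: C6 and C4 share a double bond, C4 and C5 a single bond, and C5 and C8 a double bond. C8 is the methylene end of the chain, and the drawn reactant shows it unbonded to C2.

The product is drawn as a six-membered ring that holds a ketone. Going round that ring, the atoms run C2, C9, C6, C4, C5, C8 and back to C2. The isopropyl group stays on C9 and the oxygen stays on C2. C8 is now a ring methylene.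

Comparing the two sides gives the list of changes. C2-C8 is the new bond, and it closes the ring. C9-C6 rises to a double bond, and C4-C5 rises to a double bond. C2-C9 drops to a single bond, as do C6-C4 and C5-C8. One bond forms, none breaks, and the other five change only in order.

The structures leave several matters open. How high does the path climb from the reactant end, and what energy separates its two ends? Where along the stretch of bond change does the transition state lie? At what point does the new bond reach the halfway mark of its change? Does the path pass through an intermediate, or does it run through in a single stage?

The new bond is the natural thing to follow, through its length and its bond order. By bond order is meant the Wiberg bond order in the IAO basis. For the energies, one convention applies: what follows is electronic energy at B3LYP-D3(BJ)/def2-SVP in the gas phase wherever nothing else is named, with each barrier counted from the minimum at the reactant end of the path.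

The place to look is the gap between C2, which carries the oxygen, and C8, the methylene end. 24% into the stretch of the path in which the bonds change, the electronic energy at B3LYP-D3(BJ)/def2-SVP in the gas phase stands at 5.4 kcal/mol above the minimum at the reactant end of the path; C2-C8 is 2.39 Å long (bond order 0.15).

Next comes the summit of the path. The transition state lies at 38% of the stretch of the path in which the bonds change. Judged by how far the bond changes have come, the transition state is early. The climb to this saddle point comes out as a barrier of 6.5 kcal/mol in electronic energy above the minimum at the reactant end of the path at B3LYP-D3(BJ)/def2-SVP in the gas phase, and right beside it stands a barrier of 9.6 kcal/mol in electronic energy above the minimum at the reactant end of the path at ωB97M-V/def2-TZVP//B3LYP-D3(BJ)/def2-SVP in the gas phase.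

The progress of the ring closure itself is the next matter. C2-C8 reaches half of its change at 54% of the stretch of the path in which the bonds change.

How many stages does the path have? The path runs in one stage.

One further place on the path remains, and the thing to read there is again the distance between C2 and C8. 96% into the stretch of the path in which the bonds change, the electronic energy at B3LYP-D3(BJ)/def2-SVP in the gas phase stands at 23.0 kcal/mol below the minimum at the reactant end of the path; C2-C8 is 1.64 Å long (bond order 0.91). The point at 96% of that stretch is not the path's end: its energy stands 10.5 kcal/mol above the minimum at the product end of the path. The calculation gives a reaction energy of -33.5 kcal/mol in electronic energy between the minima at the two ends of the path at B3LYP-D3(BJ)/def2-SVP in the gas phase.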